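Which bonds have to be made in `[CH:9]#[N+:1][CH2-:3].CC(C)[C:5]#[C:8]C>>CC(C)[C:5]1=[C:8](C)[CH:9]=[N:1][CH2:3]1`? Two new bonds form, C9-C8 and C3-C5. The step drawn here, read from left to right, is a 1,3-dipolar cycloaddition of a nitrile ylide to an alkyne. What is each molecule? On the left you have the ylide, a chain of three atoms: C9 carries one hydrogen and a triple bond to N1, N1 carries the formal positive charge, and C3 is a methylene end with the formal negative charge. Its partner is an alkyne with the triple bond C8-C5. What sits on each end? C8 bears a methyl group, C5 an isopropyl group. What is new in the product? You get a five-membered ring of C3, N1, C9, C8 and C5 with no formal charges, in which C8-C5 is a double bond and C9 and N1 share a double bond. On geometries from B3LYP-D3(BJ)/def2-SVP throughout: electronic energies in the gas phase, with barriers from the separated molecules. This step's barrier reads 16.6 kcal/mol at B3LYP/def2-SVP and 10.1 kcal/mol at B3LYP-D3(BJ)/def2-SVP, a move by -6.5 kcal/mol. In its class, 143 steps computed alike, the same change comes to -6.3 kcal/mol in the median and to between -9.1 kcal/mol and -5.2 kcal/mol in eight of ten: this step lies inside that span. Take the barrier at B3LYP/def2-SVP of a next step computed alike and add the median of its class; the barrier at B3LYP-D3(BJ)/def2-SVP should lie within 2.8 kcal/mol of that: eight of ten or more of the counted steps lay inside. Left as it stands, this step's 16.6 kcal/mol at B3LYP/def2-SVP lies 6.5 kcal/mol from its barrier at B3LYP-D3(BJ)/def2-SVP; the sum with the median, 10.3 kcal/mol, is 0.2 kcal/mol off, within the allowance. This step is not among the 143 steps counted.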